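Note to self: two imines, and the group on nitrogen is what differs. The 4-acetylphenyl member as drawn: `CC(=O)c1ccc(/[N:7]=[CH:4]/[CH:8]=[C:6](/C)[CH3:5])cc1>>CC(=O)c1ccc([NH:7]/[CH:4]=[CH:8]\[C:6](C)=[CH2:5])cc1`. The cyclopropyl member starts from `CC(C)=C/C=N/C1CC1`, with the same chain and a cyclopropyl group in place of the aryl ring. Each group sits directly on N7, an atom that gains a bond. The acetyl group stands para to N7 on the aryl ring. H5 starts on the methyl carbon C5 and ends on N7. The H5-C5 bond breaks and the N-H bond H5-N7 forms. Along the way C4-N7 and C6-C8 drop to a single bond, while C5-C6 and C8-C4 rise to a double bond.

The forecaster reasoned that H5 would move with protic character and that surplus density would gather at N7 at the transition state. A group draining density from N7 should then stabilize the transition state relative to the reactant. The forecaster expected the acetyl group to pull density through the aryl ring. The cyclopropyl group was thought to offer no comparable sink. The forecaster expected the 4-acetylphenyl member to have the lower barrier by a stated gap.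

What follows is electronic energy at ωB97M-V/def2-TZVP on geometries from B3LYP-D3(BJ)/def2-SVP in the gas phase wherever nothing else is named, with each barrier counted from the reactant at its lowest located minimum. Direction first: the blind forecast that the 4-acetylphenyl member would have the lower barrier holds: the barrier in electronic energy above the reactant at its lowest located minimum at ωB97M-V/def2-TZVP//B3LYP-D3(BJ)/def2-SVP in the gas phase for the cyclopropyl member, 32.4 kcal/mol, is higher than that for the 4-acetylphenyl member, 28.8 kcal/mol. The blind forecast of 2.0 kcal/mol for the gap by which the 4-acetylphenyl member would lie below the other, both barriers taken in electronic energy above the reactant at its lowest located minimum at ωB97M-V/def2-TZVP//B3LYP-D3(BJ)/def2-SVP in the gas phase, came out 1.6 kcal/mol too small, which counts as a hit. Across the swap on N7, the barrier in electronic energy above the reactant at its lowest located minimum at ωB97M-V/def2-TZVP//B3LYP-D3(BJ)/def2-SVP in the gas phase of the 4-acetylphenyl member lies 3.6 kcal/mol below that of the cyclopropyl member.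

Now each transition state, bond by bond. By bond order is meant the Wiberg bond order in the IAO basis, by charge the IAO charge, at B3LYP-D3(BJ)/def2-SVP. The transition state is central in both members. The group sits on N7. The next bond to ask about is H5-N7, then H5-C5. At the transition state of the 4-acetylphenyl member, H5-C5 and H5-N7 are about equally far along. Setting the two members side by side, the two members are about the same in the mean share of their change in bond order that the two forming and breaking bonds have made, the charge on H5, the charge on C5 and the synchronicity, all at the transition state.

Next, the atom carrying the group. The charge on N7 at the transition state of the cyclopropyl member, -0.27 e, is more negative than that at the transition state of the 4-acetylphenyl member, -0.24 e.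

Where does the step end? The reaction energy in electronic energy between the separate, relaxed molecules of the two sides at ωB97M-V/def2-TZVP//B3LYP-D3(BJ)/def2-SVP in the gas phase for the 4-acetylphenyl member, 1.7 kcal/mol, is lower than that for the cyclopropyl member, 5.8 kcal/mol.

One last look at the two barriers. The barrier in electronic energy above the reactant at its lowest located minimum at B3LYP-D3(BJ)/def2-SVP in the gas phase for the cyclopropyl member, 28.6 kcal/mol, is higher than that for the 4-acetylphenyl member, 24.7 kcal/mol.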